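`COC(=O)[C:2]#[N+:7][N-:9]C.Fc1ccc([C:3]#[CH:4])cc1`

Two bonds have to be made here, C2-C4 and N9-C3, and the drawing asks us to break none outright: `COC(=O)[C:2]#[N+:7][N-:9]C.Fc1ccc([C:3]#[CH:4])cc1>>COC(=O)[c:2]1[n:7][n:9](C)[c:3](-c2ccc(F)cc2)[cH:4]1`.

Let us read the left side slowly. C2 carries the ester group and is triply bonded to N7. N7 bears the formal positive charge, and N9, joined to it, bears the formal negative charge and a methyl group. In the other partner, C3 carries the fluorophenyl group and is triply bonded to C4, the end carbon with its hydrogen. On the right, C2, N7, N9, C3 and C4 stand in one five-membered ring, with the methyl group and the fluorophenyl group on neighbouring ring atoms. The step drawn here, read from left to right, is a 1,3-dipolar cycloaddition of a nitrile imine to an alkyne.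

We take the structures from B3LYP-D3(BJ)/def2-SVP: the saddle point and the minima on both sides are optimised there, and every other level on our board is a single point on those geometries. At the saddle point the reacting atoms form a ring of five atoms. How high does that saddle point stand? What does each of the other levels make of the same structures? And how far does each one stand from the geometry's own level?

The setting, unless another is named: electronic energy, B3LYP-D3(BJ)/def2-SVP, the gas phase; a barrier is measured from the separated molecules. We write the barriers in a row: level after level on the same structures (the saddle point and the minima on both sides, from B3LYP-D3(BJ)/def2-SVP), the barrier in electronic energy above the separated molecules in the gas phase reads 2.0 kcal/mol at B3LYP-D3(BJ)/def2-SVP, 5.5 kcal/mol at B3LYP-D3(BJ)/def2-TZVP, 2.0 kcal/mol at PBE0-D3(BJ)/def2-SVP, 5.0 kcal/mol at PBE0-D3(BJ)/def2-TZVP and 7.1 kcal/mol at ωB97X-D/6-311+G(d,p).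

Now the other end of the step, the product against the two starting molecules. We begin with a reaction energy between the separate, relaxed molecules of the two sides, in electronic energy at B3LYP-D3(BJ)/def2-SVP in the gas phase that comes to -112.6 kcal/mol. Beside it we write a reaction energy between the separate, relaxed molecules of the two sides, in electronic energy at B3LYP-D3(BJ)/def2-TZVP//B3LYP-D3(BJ)/def2-SVP in the gas phase that comes to -103.9 kcal/mol. The next entry on the board is a reaction energy between the separate, relaxed molecules of the two sides, in electronic energy at PBE0-D3(BJ)/def2-SVP//B3LYP-D3(BJ)/def2-SVP in the gas phase that comes to -123.7 kcal/mol. Under that comes a reaction energy between the separate, relaxed molecules of the two sides, in electronic energy at PBE0-D3(BJ)/def2-TZVP//B3LYP-D3(BJ)/def2-SVP in the gas phase that comes to -116.2 kcal/mol. The closing entry of this column is a reaction energy between the separate, relaxed molecules of the two sides, in electronic energy at ωB97X-D/6-311+G(d,p)//B3LYP-D3(BJ)/def2-SVP in the gas phase that comes to -115.3 kcal/mol.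

Back to the barrier. We draw one arrow on the board for each of the other levels, on those geometries. The first arrow is this one: going from B3LYP-D3(BJ)/def2-SVP to B3LYP-D3(BJ)/def2-TZVP//B3LYP-D3(BJ)/def2-SVP, in electronic energy in the gas phase, raises the barrier, counted from the separated molecules, by 3.5 kcal/mol. For the second arrow, going from B3LYP-D3(BJ)/def2-SVP to PBE0-D3(BJ)/def2-SVP//B3LYP-D3(BJ)/def2-SVP, in electronic energy in the gas phase, moves the barrier, counted from the separated molecules, by 0.0 kcal/mol, which counts as about the same. On the third arrow we note that going from B3LYP-D3(BJ)/def2-SVP to PBE0-D3(BJ)/def2-TZVP//B3LYP-D3(BJ)/def2-SVP, in electronic energy in the gas phase, raises the barrier, counted from the separated molecules, by 3.0 kcal/mol. And on the fourth, going from B3LYP-D3(BJ)/def2-SVP to ωB97X-D/6-311+G(d,p)//B3LYP-D3(BJ)/def2-SVP, in electronic energy in the gas phase, raises the barrier, counted from the separated molecules, by 5.1 kcal/mol.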